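`Cc1c(C#N)c(n(-c2ccccc2)n1)NCc1cc(NC(CC)=O)c([c:7]c1)OC[CH:8]=[CH2:4]`

What does it cost to bring C7 and C8 together in the step below?

The reaction as drawn is `Cc1c(C#N)c(n(-c2ccccc2)n1)NCc1cc(NC(CC)=O)c([c:7]c1)OC[CH:8]=[CH2:4]>>c1ccccc1-n1nc(C)c(c1NCc1cc(c2[c:7](c1)[C@@H:8]([CH2:4])CO2)NC(CC)=O)C#N`.

What happens here is an attack of an aryl radical on an allyl group that closes a five-membered ring.

Which bonds change? One bond forms, C8-C7, and no bond breaks as drawn. C4-C8 turns into a single bond, and the open valence, which stands on C7 in the reactant, stands on the methylene carbon C4 in the product.

What sits around the reacting atoms? C7 is a ring carbon with the open valence. One of its neighbours bears the ether oxygen, and the other bears a hydrogen. From that oxygen a methylene group leads to C8, which carries one hydrogen and is doubly bonded to C4. The ring also holds an amide nitrogen with a propanoyl group and an aminomethyl arm to a pyrazole bearing cyano, methyl and phenyl groups. None of these stands on C7 or C8.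

How far apart are the reacting atoms at the saddle point, and what has happened to the double bond there? The transition state shows C8-C7 at 2.30 Å at the saddle and a C4-C8 distance of 1.34 Å in the transition structure.

And how do the two sides of the step compare? The reactant has C4-C8 of length 1.32 Å at the path's reactant end. The product has C8-C7 of length 1.52 Å at the path's end and a C4-C8 distance of 1.48 Å at the end of the path.

How high is the transition state? For the energies, gas-phase free energy (Grimme's treatment of low modes, at 298 K and 1 atm) is meant, counted from the minimum on the reactant side. The origin of both geometries and energies is OrbMol v2 (a neural network potential). Forming C8-C7 here meets a barrier that comes to 3.6 kcal/mol. The path started from a single initial conformer.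

What lies on the product side? The calculation returns a -32.6 kcal/mol reaction energy from start to end of the path. The potential was built to copy ωB97M-V/def2-TZVPD.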